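The bonds to make and to break can be read off `C[C:2](=[CH2:8])[CH2:4][S@:5](C)=[N:9]C(=O)c1cccc(Cl)c1>>C[C:2]([CH2:8][N:9](C(=O)c1cccc(Cl)c1)[S:5]C)=[CH2:4]`: C8-N9 forms and C4-S5 breaks.

As drawn, from left to right, this step is a [2,3] rearrangement of an allyl sulfilimine to an N-allyl sulfenamide.

The reactant `[CH2:8]=[C:2](C)[CH2:4][S@:5](C)=[N:9]C(=O)c1cccc(Cl)c1` is a neutral molecule built around sulfur. As drawn, S5 carries a methyl group, the methylene carbon C4 and a double bond to the nitrogen N9, and the drawing gives S5 a defined configuration. N9 has no hydrogen. Besides S5, it bears the carbonyl carbon of a benzoyl group with a chlorine at the meta position of its ring. From C4 the chain runs to C2, which bears a methyl group and is joined by a double bond to the terminal methylene carbon C8. Read along the reactant, the atoms run N9, S5, C4, C2, C8, so the new bond links the two ends of this five-atom chain.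

In the product `[CH2:4]=[C:2](C)[CH2:8][N:9]([S:5]C)C(=O)c1cccc(Cl)c1`, N9 bears three groups, each by a single bond: the methylene carbon C8, the benzoyl carbonyl carbon and the sulfur S5. C4-S5 is lost, and S5 is left with two single bonds, to N9 and to its methyl group. C2-C4 rises to a double bond, which makes C4 the new terminal methylene, and C8-C2 drops to a single bond.

Barriers from the reactant at its lowest located minimum, in electronic energy, in the gas phase, on geometries optimised at B3LYP-D3(BJ)/def2-SVP.

15.8 kcal/mol at B3LYP-D3(BJ)/def2-SVP, 27.2 kcal/mol at ωB97M-V/def2-TZVP: this step's barrier moves by +11.4 kcal/mol between the two.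

The moves of 70 steps computed alike in its class have the median +10.6 kcal/mol; eight of ten are found in the span from +9.0 kcal/mol to +12.0 kcal/mol: this step lies inside that span.

The barrier at ωB97M-V/def2-TZVP of a next step computed alike is estimated by its barrier at B3LYP-D3(BJ)/def2-SVP with the class's median added, give or take 1.6 kcal/mol: the sum lay that near in eight of ten or more of the steps counted.

Taken as it is, this step's barrier at B3LYP-D3(BJ)/def2-SVP misses the one at ωB97M-V/def2-TZVP by 11.4 kcal/mol; the class's median added gives a sum of 26.4 kcal/mol, 0.8 kcal/mol away: within the allowance.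

The 70 steps counted include this step.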